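As drawn, the reactant `C=[C:2]([C:9](N)=O)[NH:3][CH:7](O)[OH:5]` is built around the alkene carbon C2. This carbon bears a terminal methylene group, the carboxamide carbon C9 and the nitrogen N3. On its other side N3 is joined to C7, a carbon that bears one hydrogen and two hydroxyl groups; one of these is O5 with its hydrogen H5. The products are `[O:5]=[CH:7]O`, `N[CH:9]=O` and `C=[C:2]=[NH:3]`. To reach them, H5 must leave O5 and be taken up by C9: O5-H5 breaks and C9-H5 forms. In the same step C7-N3 breaks and C9-C2 breaks. C7 and its two oxygens leave as one fragment, C9 with its amino group and the former H5 as another, and the methylene group, C2 and N3 remain as the cumulated fragment. At the transition state the reacting atoms form a ring of six atoms.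

From the structures alone, the forecaster reasoned that a carbonyl carbon should be an unnatural place to deliver a hydrogen. It reasoned that the lone pair of N3 and the second oxygen on C7 would help only somewhat. With two sigma bonds between heavy atoms to be cleaved besides, it expected a barrier in the upper range of pericyclic fragmentations. As to timing, the forecaster thought that C7-N3 would be the weakest link, since the two oxygens could stabilise C7 as it separates. This bond was therefore expected to stretch at the outset. The forecaster argued that C9 could not depart unless it received H5, so that C9-H5 would come later. From this it inferred that the transition state would sit near the middle of the coordinate, and that the path would show two stages across one saddle point.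

Two conventions are needed for following the path: energies are given in electronic energy at B3LYP-D3(BJ)/def2-SVP in the gas phase, unless something else is named, and a barrier is counted from the minimum at the reactant end of the path, and the charges are IAO charges and the bond orders are of Wiberg's kind, in the IAO basis.

The place to begin is the start of the stretch, with attention to the distance between H5 and C9 and to the two bonds between heavy atoms: 1% into the stretch of the path in which the bonds change, the electronic energy at B3LYP-D3(BJ)/def2-SVP in the gas phase stands at 34.7 kcal/mol above the minimum at the reactant end of the path; C9-H5 is 1.83 Å long (bond order 0.05), O5-H5 is 0.96 Å long (0.80), C7-N3 is 1.50 Å long (0.94), C9-C2 is 1.76 Å long (0.80). The guess that C7-N3 would be the weakest link does not hold: it is C9-C2 that gives way first.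

Where along this stretch does the energy peak? In the calculation, the transition state lies at 42% of the stretch of the path in which the bonds change. On the location of the saddle point, the blind forecast that the transition state would be central holds: judged by how far the bond changes have come, the transition state is central. The top of the path corresponds to a 79.2 kcal/mol barrier in electronic energy above the minimum at the reactant end of the path at B3LYP-D3(BJ)/def2-SVP in the gas phase. A single-point energy on the same geometries yields an 84.0 kcal/mol barrier in electronic energy above the minimum at the reactant end of the path at ωB97M-V/def2-TZVP//B3LYP-D3(BJ)/def2-SVP in the gas phase. Regarding the height, the blind forecast of 47.0 kcal/mol for the barrier in electronic energy above the minimum at the reactant end of the path at B3LYP-D3(BJ)/def2-SVP in the gas phase lies 32.2 kcal/mol under the calculated value.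

How far have the individual bonds come at the top? For the two bonds to hydrogen, at the transition state, O5-H5 and C9-H5 are about equally far along. For the two bonds between heavy atoms, at the transition state, C7-N3 is less advanced than C9-C2.

Beyond the saddle point, the matters of interest are where H5 now stands between O5 and C9 and what remains of the links of C2 and N3 to the departing fragments: 50% into the stretch of the path in which the bonds change, the electronic energy at B3LYP-D3(BJ)/def2-SVP in the gas phase stands at 75.1 kcal/mol above the minimum at the reactant end of the path; C9-H5 is 1.15 Å long (bond order 0.70), O5-H5 is 1.51 Å long (0.16), C7-N3 is 1.76 Å long (0.48), C9-C2 is 2.25 Å long (0.12).

What of the sequence of C7-N3 and C9-H5? The blind forecast that C7-N3 would change before C9-H5 along the path is one that the numbers lean against: they put C9-H5 ahead just beyond the saddle point, though not by enough on every measure for a firm call. Concerning the profile as a whole, the forecast that the path would run in two stages does not hold: the path has a single stage.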